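Start with the groups on the reacting atoms, which you can read straight off the reaction as drawn: `Fc1ccc([N:9]=[N+:3]=[N-:7])cc1.CCOC[C:5]#[CH:6]>>CCOC[c:5]1[n:9](-c2ccc(F)cc2)[n:3][n:7][cH:6]1`. On the azide, N9 carries the fluorophenyl ring, N3 stands in the middle, and N7 is the free end. On the alkyne, C5 carries the ethoxymethyl arm, and C6 carries a hydrogen. Which bonds must form? N9-C5 forms, and N7-C6 forms. The product holds a five-membered ring of three nitrogens and two carbons, with the fluorophenyl ring and the ethoxymethyl arm on neighbouring ring atoms. As drawn, from left to right, this step is a 1,3-dipolar cycloaddition of an azide to an alkyne.

What would you forecast from the structures alone? The forecaster reasoned that neither substituent would strongly relieve the orbital mismatch of the two partners, so the uncatalysed step should keep the intrinsic barrier of such a pair. It reasoned that the aryl ring and the ethoxymethyl arm would meet at N9 and C5, and that this should push the barrier up. The forecaster judged that bending the azide and the alkyne would be the main cost. And the energy of the whole step? The forecaster reasoned that two pi bonds would give way to two sigma bonds in a new triazole ring, so the reaction energy should be negative.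

Now for the calculation. From here on, the level is ωB97M-V/def2-TZVP//B3LYP-D3(BJ)/def2-SVP in the gas phase, the energies are given in electronic energy and a barrier is counted from the separated molecules, unless something else is named. This step has a barrier that comes to 19.2 kcal/mol in electronic energy above the separated molecules at ωB97M-V/def2-TZVP//B3LYP-D3(BJ)/def2-SVP in the gas phase. The blind forecast of 24.0 kcal/mol for the barrier in electronic energy above the separated molecules at ωB97M-V/def2-TZVP//B3LYP-D3(BJ)/def2-SVP in the gas phase was 4.8 kcal/mol too high.

Does the method move that number? Keeping the structures of the saddle point and of the minima on both sides as B3LYP-D3(BJ)/def2-SVP gave them, the barrier in electronic energy above the separated molecules in the gas phase is 12.0 kcal/mol at B3LYP-D3(BJ)/def2-SVP, 16.3 kcal/mol at M06-2X/6-31G(d), 18.1 kcal/mol at ωB97X-D/6-311+G(d,p), 20.9 kcal/mol at ωB97X-D/def2-TZVP and 19.2 kcal/mol at ωB97M-V/def2-TZVP. Now set the alternatives one at a time against the level that produced the geometries. Take the first: in electronic energy in the gas phase, the change from B3LYP-D3(BJ)/def2-SVP to M06-2X/6-31G(d)//B3LYP-D3(BJ)/def2-SVP raises the barrier, counted from the separated molecules, by 4.3 kcal/mol. Next, in electronic energy in the gas phase, the change from B3LYP-D3(BJ)/def2-SVP to ωB97X-D/6-311+G(d,p)//B3LYP-D3(BJ)/def2-SVP raises the barrier, counted from the separated molecules, by 6.1 kcal/mol. Then, in electronic energy in the gas phase, the change from B3LYP-D3(BJ)/def2-SVP to ωB97X-D/def2-TZVP//B3LYP-D3(BJ)/def2-SVP raises the barrier, counted from the separated molecules, by 8.9 kcal/mol.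

And what about a surrounding continuum? The barrier, counted from the separated molecules, rises by 2.3 kcal/mol on the way from the gas phase into a conductor-like polarizable continuum model of acetonitrile, at B3LYP-D3(BJ)/def2-SVP, in electronic energy. With the second model of that solvent, the barrier, counted from the separated molecules, rises by 1.4 kcal/mol on the way from the gas phase into the SMD (solvation model based on density) continuum model of acetonitrile, at B3LYP-D3(BJ)/def2-SVP, in electronic energy. Moving to another solvent, the barrier, counted from the separated molecules, rises by 1.3 kcal/mol on the way from the gas phase into a conductor-like polarizable continuum model of toluene, at B3LYP-D3(BJ)/def2-SVP, in electronic energy. With that solvent's second model, the barrier, counted from the separated molecules, moves by 0.5 kcal/mol on the way from the gas phase into the SMD (solvation model based on density) continuum model of toluene, at B3LYP-D3(BJ)/def2-SVP, in electronic energy: the two values count as about the same.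

Where does the step lead? The step has a reaction energy of -67.6 kcal/mol in electronic energy between the minima at the two ends of the path at ωB97M-V/def2-TZVP//B3LYP-D3(BJ)/def2-SVP in the gas phase. The same step has a reaction energy of -65.3 kcal/mol in electronic energy between the minima at the two ends of the path at B3LYP-D3(BJ)/def2-SVP in the gas phase. The two sides have a reaction energy of -74.3 kcal/mol in electronic energy between the separate, relaxed molecules of the two sides at ωB97M-V/def2-TZVP//B3LYP-D3(BJ)/def2-SVP in the gas phase. The blind forecast of -60.0 kcal/mol for the reaction energy in electronic energy between the separate, relaxed molecules of the two sides at ωB97M-V/def2-TZVP//B3LYP-D3(BJ)/def2-SVP in the gas phase was 14.3 kcal/mol too high.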